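Which bonds have to be made and broken in `C[N:6]=[N+:2]=[N-:3].COB(OC)[C:4]#[CH:1]>>COB(OC)[c:4]1[n:3][n:2][n:6](C)[cH:1]1`, and what does the calculation say about the barrier of this step?

As drawn, from left to right, this step is a 1,3-dipolar cycloaddition of an azide to an alkyne.

Let us take it patiently, starting with the bonds. Two have to be made: N6-C1 and N3-C4. The drawing shows no atom leaving either molecule, so what is given up is multiple bonding: the triple bond C1-C4 of the alkyne, and the double bonds N6-N2 and N2-N3 of the azide chain.

Now look at what sits at these atoms. In the azide `C[N:6]=[N+:2]=[N-:3]`, N6 bears a methyl group, N2 carries the formal positive charge and N3 the formal negative charge. In the alkyne `[CH:1]#[C:4]B(OC)OC`, C1 bears a hydrogen, and C4 bears a boron atom with two methoxy groups on it.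

New in the product `COB(OC)[c:4]1[cH:1][n:6](C)[n:2][n:3]1` is a five-membered triazole ring with three adjacent nitrogens and two carbons. In that ring, N6 holds its methyl group and is bonded to C1, which keeps its hydrogen, while N3 is bonded to C4, which keeps the boron group.

Barriers from the complex of the two partners, in electronic energy, in the gas phase, on geometries optimised at B3LYP-D3(BJ)/def2-SVP.

From B3LYP-D3(BJ)/def2-SVP to B3LYP-D3(BJ)/def2-TZVP this step's barrier goes from 18.2 kcal/mol to 20.2 kcal/mol: by +2.0 kcal/mol.

The moves of 93 steps computed alike in its class have the median +1.9 kcal/mol; the middle eight tenths reach from +1.3 kcal/mol to +2.4 kcal/mol: this step lies inside that span.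

Take what B3LYP-D3(BJ)/def2-SVP gives for the barrier of a next step computed alike, add the class's median, and the result estimates the B3LYP-D3(BJ)/def2-TZVP barrier within an allowance of 0.6 kcal/mol: for eight of ten or more of the counted steps the allowance was enough.

Left as it stands, this step's 18.2 kcal/mol at B3LYP-D3(BJ)/def2-SVP lies 2.0 kcal/mol from its barrier at B3LYP-D3(BJ)/def2-TZVP; counting the median in, the sum is 20.1 kcal/mol, the distance 0.1 kcal/mol: within the allowance.

This step belongs to the 93 steps counted.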